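Read the groups on the reacting atoms off the drawing: `O=C(C(F)(F)F)[C:3]#[N+:8][S-:4].CS[CH:7]=[CH2:9]>>CS[C@H:7]1[C:3](C(=O)C(F)(F)F)=[N:8][S:4][CH2:9]1`. The step drawn here, read from left to right, is a 1,3-dipolar cycloaddition of a nitrile sulfide to an alkene. The left side holds two molecules. In `O=C([C:3]#[N+:8][S-:4])C(F)(F)F`, C3 carries a trifluoroacetyl group and is triple-bonded to N8, and N8 is bonded to S4, the terminal atom of the chain. As drawn, N8 has a formal positive charge and S4 a formal negative one. The partner, `[CH2:9]=[CH:7]SC`, is methyl vinyl sulfide: C7 carries the methylthio group and one hydrogen and is double-bonded to C9, a methylene end with two hydrogens. The right side holds one molecule, `CS[C@@H:7]1[CH2:9][S:4][N:8]=[C:3]1C(=O)C(F)(F)F`, a five-membered ring of C3, N8, S4, C9 and C7 with no formal charge on any atom. Two bonds form: C3-C7 joins the nitrile carbon to the alkene carbon that bears sulfur, and S4-C9 joins the terminal sulfur to the methylene end. C7-C9 drops to a single bond, and C3-N8, triple on the left, is drawn as a double bond on the right. C7 is now a stereocentre, drawn with one configuration. Reaction energies are differences between the separate, relaxed molecules of the two sides; electronic energies in the gas phase are used throughout; one set of geometries, optimised at B3LYP-D3(BJ)/def2-SVP, serves both levels. For this step the calculation gives a reaction energy of -40.5 kcal/mol at B3LYP/def2-SVP and of -49.3 kcal/mol at B3LYP-D3(BJ)/def2-SVP; that is a shift of -8.8 kcal/mol. Over 792 counted steps of this class, the median shift is -10.1 kcal/mol and eight of ten fall between -11.9 kcal/mol and -8.1 kcal/mol; this step is among those counted and lies inside that span. On a further step of the class, take 10.1 kcal/mol off its reaction energy at B3LYP/def2-SVP to estimate the one at B3LYP-D3(BJ)/def2-SVP, give or take 2.0 kcal/mol, that span's farthest reach from its median; what the margin covers is the shift's spread among the counted steps, not the error of either level. For this step the rule yields -40.5 kcal/mol less 10.1 kcal/mol, that is -50.6 kcal/mol; at B3LYP-D3(BJ)/def2-SVP the calculation gives -49.3 kcal/mol; the difference, 1.3 kcal/mol, is inside the margin. This step's reaction energy is better taken from ωB97M-V/def2-TZVP, which on the same geometries gives -58.0 kcal/mol.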